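The reactant `N/[N:2]=[NH+:6]/[CH:8]=[CH:7]\[CH2-:3]` is an open chain. At one end stands C3, a methylene carbon that is drawn with a negative charge. It is bonded to C7, and C7 is drawn with a double bond to C8. C8 is bonded to N6, a nitrogen that carries one hydrogen and the positive charge. N6 is drawn with a double bond to N2, and N2 bears an amino group that lies outside the reacting atoms.

The product `N[N:2]1[CH2:3][CH:7]=[CH:8][NH:6]1` is a ring. In it C3 is a neutral methylene group joined to N2, the formal charges are gone, and N6 still holds its hydrogen. The amino group stays on N2.

Which bonds must change? C3-N2 forms, and it is the only bond that is new as drawn. N2-N6 drops to a single bond. The two chain ends are C3 and N2, so the reacting atoms make a ring of five at the transition state.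

What remains open? How high is the top of the path, where in the bond changes does it lie, and how do the bond changes run? How close does C3 stand to N2 at the top, and how close at the product end?

A word on the measures comes before anything is counted: the bond orders are of Wiberg's kind, in the IAO basis. For the energies, unless something else is named, an energy here is an electronic energy at B3LYP-D3(BJ)/def2-SVP in the gas phase, and a barrier is counted from the minimum at the reactant end of the path.

How do the changes run? In the calculation, along the path the bonds change in one stage.

Where does the top lie? On the computed path, the transition state comes at 49% of the stretch of the path in which the bonds change. On the same matter, judged by how far the bond changes have come, the transition state is central.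

The thing to look at near the top is the gap between the two chain ends, the charged methylene carbon and the nitrogen that bears the amino group. The calculation finds that at 50% of the stretch of the path in which the bonds change the electronic energy at B3LYP-D3(BJ)/def2-SVP in the gas phase is 19.9 kcal/mol above the minimum at the reactant end of the path, with C3-N2 at 2.13 Å (bond order 0.53).

How high is the climb as a whole? The optimised saddle point corresponds to a barrier of 19.9 kcal/mol in electronic energy above the minimum at the reactant end of the path at B3LYP-D3(BJ)/def2-SVP in the gas phase. A second treatment of the same geometries yields a barrier of 19.7 kcal/mol in electronic energy above the minimum at the reactant end of the path at ωB97M-V/def2-TZVP//B3LYP-D3(BJ)/def2-SVP in the gas phase.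

At which place does the new bond pass its midpoint? Along the path, C3-N2 is half changed at 54% of the stretch of the path in which the bonds change.

What is left to look at is the far end of the stretch. There the question is how close the closing ring has brought its two ends, and where the energy stands against the open chain. For the computed path, at 99% of the stretch of the path in which the bonds change the electronic energy at B3LYP-D3(BJ)/def2-SVP in the gas phase is 2.5 kcal/mol below the minimum at the reactant end of the path, with C3-N2 at 1.58 Å (bond order 0.93).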